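`C[C:7]#[C:2]C.c1coc(O[BH:1]Oc2ccco2)c1>>C/[C:7](=[CH:2]\C)[B:1](Oc1ccco1)Oc1ccco1`

`C[C:7]#[C:2]C.c1cc(O[BH:1]Oc2ccoc2)co1>>C/[C:7](=[CH:2]\C)[B:1](Oc1ccoc1)Oc1ccoc1`

Read from left to right, both reactions drawn here are of one class: each is a hydroboration of an alkyne by a free monomeric borane, boron and hydrogen adding to one side over four centres.

The single change between the two structures is the ring carbon through which each furan ring is joined to its oxygen: the 2-furyl member, drawn first, carries 2-furyl groups, and the 3-furyl member, drawn second, carries 3-furyl groups. Each furan is a five-membered ring of four carbons and one oxygen. In the 2-furyl member the ring carbon that bears the outer oxygen is bonded directly to the ring oxygen; in the 3-furyl member one ring carbon stands between the two. The alkyne in both members has C7 and C2 joined by the triple bond and one methyl group on each. In the borane partner, B1 carries H1 and two furyloxy groups, each bound through its outer oxygen. In both members C7-B1 and C2-H1 form and B1-H1 breaks. C7-C2, a triple bond in the alkyne, is a double bond in the product. B1 is a reacting atom, the oxygen bonded to it stands next to it, and the changed furan ring lies further off, beyond that oxygen. Each product is an alkenylborane: C7 bears B1 and a methyl group, C2 bears the former H1 and a methyl group, and B1 and H1 stand on the same side of the double bond, with both furyloxy groups still on B1.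

The two barriers have one kind of zero: the separated molecules; the numbers compared are electronic energies in the gas phase; two barriers that lie 1.0 kcal/mol or less apart count as too close to call; both levels are asked on one set of geometries, optimised at B3LYP-D3(BJ)/def2-SVP.

At M06-2X/def2-TZVP the barrier is 21.4 kcal/mol for the 2-furyl member and 22.8 kcal/mol for the 3-furyl member: the 2-furyl member has the lower one, by 1.4 kcal/mol.

At ωB97M-V/def2-TZVP, the 2-furyl member has a barrier of 19.1 kcal/mol and the 3-furyl member one of 20.9 kcal/mol: the 2-furyl member has the lower one, by 1.8 kcal/mol.

Between M06-2X/def2-TZVP and ωB97M-V/def2-TZVP the two barriers move by -2.3 kcal/mol (the 2-furyl member) and -1.9 kcal/mol (the 3-furyl member); the 3-furyl member's barrier less the 2-furyl member's makes a gap of +1.4 kcal/mol before the change and of +1.8 kcal/mol after, a move of 0.4 kcal/mol.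

Among 44 counted pairs that 38 reactions of the class form, the sizes of the moves have these medians: 0.3 kcal/mol for a barrier, 0.2 kcal/mol for a gap; for eight of ten gaps the move is 0.4 kcal/mol or less; of the 26 pairs whose gap is called at M06-2X/def2-TZVP, the order is kept at ωB97M-V/def2-TZVP by 23, turned round by none and too close to call for 3; this pair is one of those counted.

As for a further pair of this class, the gap at M06-2X/def2-TZVP stands for the gap at ωB97M-V/def2-TZVP, give or take 0.4 kcal/mol in eight cases of ten; a barrier by itself moves by 0.3 kcal/mol in the median, more than a gap (0.2 kcal/mol) but less than twice as far; how true either level is lies outside these numbers.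

This pair's gap moves by 0.4 kcal/mol, within the 0.4 kcal/mol that eight of ten keep; the 2-furyl member has the lower barrier at M06-2X/def2-TZVP and at ωB97M-V/def2-TZVP alike: the order holds.

How often such an estimate holds was counted on some computed cases of the class; for further cases it may hold less often.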